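The two reactions are `C[Si](C)(C)[C:3](=[O:6])[CH:10]=[C:8]=[O:4].C[CH:7]=[O:9]>>C[Si](C)(C)[C:3]1=[CH:10][C:8](=[O:4])[O:9][C@H:7](C)[O:6]1`, the trimethylsilyl member, and `O=[N+]([O-])c1cccc([C:3]([CH:10]=[C:8]=[O:4])=[O:6])c1.C[CH:7]=[O:9]>>C[C@H:7]1[O:6][C:3](c2cccc([N+](=O)[O-])c2)=[CH:10][C:8](=[O:4])[O:9]1`, the 3-nitrophenyl member.

Taken from left to right as drawn, the one reaction is a [4+2] cycloaddition of an alpha-oxoketene with a carbonyl compound to a 1,3-dioxin-4-one and so is the other.

Both members have the same reacting framework on the left-hand side: two separate molecules, acetaldehyde with its carbonyl atoms C7 and O9, and an alpha-oxoketene chain in which O6 is double-bonded to C3, C3 is singly bonded to C10, C10 is double-bonded to C8, and C8 is double-bonded to O4. The right-hand side of each reaction is one molecule, with a six-membered ring running through O6, C3, C10, C8, O9 and C7. Two bonds form, O6-C7 and C8-O9, and they join the two molecules of the left-hand side into this ring. No bond breaks outright. O6-C3, C10-C8 and C7-O9 each drop to a single bond, and C3-C10 rises to a double bond. The one group that is changed is the substituent on C3: a trimethylsilyl group, bound through silicon, in the trimethylsilyl member, and a 3-nitrophenyl group, bound through a ring carbon, in the 3-nitrophenyl member. On both sides of each reaction this group sits directly on C3, an atom whose bonds to O6 and C10 change. Of the atoms of the two new bonds, O6 is next to C3, and C7, C8 and O9 are further off. The nitro group stands further off again, on a ring carbon two ring bonds from the carbon bound to C3.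

Reaction energies are ranked with their signs, the more negative being the lower, and not ranked at 1.0 kcal/mol or less apart; the four numbers rest on the structures optimised in the gas phase; the reaction energies compared are electronic ones, from the single level B3LYP-D3(BJ)/def2-SVP; for both members the reaction energy is taken between the separate, relaxed molecules of the two sides, right-hand side less left-hand side. In the gas phase the reaction energy of the trimethylsilyl member is -37.6 kcal/mol and that of the 3-nitrophenyl member -33.7 kcal/mol; the two differ by 3.9 kcal/mol, with the trimethylsilyl member the lower. Taken in a conductor-like polarizable continuum model of toluene, the reaction energy is -36.7 kcal/mol in the trimethylsilyl member's case and -33.0 kcal/mol in the 3-nitrophenyl member's; the trimethylsilyl member's reaction energy is the lower of the two, by 3.7 kcal/mol. Subtracting the trimethylsilyl member's reaction energy from the 3-nitrophenyl member's gives the energy of a formal exchange: the 3-nitrophenyl member's reaction forwards, the trimethylsilyl member's backwards. The step from the gas phase to the conductor-like model of toluene changes the reaction energy of the trimethylsilyl member by +0.9 kcal/mol and that of the 3-nitrophenyl member by +0.7 kcal/mol: the difference goes from +3.9 kcal/mol to +3.7 kcal/mol, a change of 0.2 kcal/mol. The count for this class covers 824 pairs built from 468 reactions: 0.3 kcal/mol is the median size of a difference's change, 0.9 kcal/mol that of a reaction energy's shift; in eight pairs out of ten the change is 0.6 kcal/mol or less; for the 551 pairs that can be ranked in the gas phase, the ranking in the conductor-like model of toluene is the same in 524, reversed in none and too close to call in 27; this pair is part of that count. If the pair is a new one of this class, take the difference as it stands in the gas phase and use that value in the conductor-like model of toluene: eight pairs out of ten stay within 0.6 kcal/mol; the lower member stays the lower in 524 of 551 pairs that can be ranked; single reaction energies are shifted at least twice as much, 0.9 kcal/mol against 0.3 kcal/mol in the median; the 0.6 kcal/mol reflects how the differences scatter, not how accurate the continuum model is. For this pair the rule is off by 0.2 kcal/mol, a miss within the 0.6 kcal/mol that covers eight pairs in ten; in the gas phase as in the conductor-like model of toluene, the lower reaction energy belongs to the trimethylsilyl member.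

How often such an estimate holds was counted on some computed cases of the class; for further cases it may hold less often.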